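`C=[C:4]=[O:6].CC(C)[C:8](C)=[C:5]=O`

Start with what stands on the reacting atoms, and take nothing beyond the drawing on trust. C8 carries a methyl group and an isopropyl group, and it is doubly bonded to C5. C5 also bears a doubly bonded oxygen of its own. C4, in the other molecule, carries a methylene end and is doubly bonded to O6. O6 has nothing else attached to it. The reaction as drawn is `C=[C:4]=[O:6].CC(C)[C:8](C)=[C:5]=O>>C=[C:4]1[O:6][C:5](=O)[C@@:8]1(C)C(C)C`. The step drawn here, read from left to right, is a [2+2] cycloaddition of two ketenes to a 4-alkylidene beta-lactone (the diketene type).

What must change, on the drawing alone? The new bonds are C8-C4 and C5-O6. C8-C5 drops to a single bond, and C4-O6 drops to a single bond. The product has a four-membered ring. That ring runs from C8 to C4, on to O6, on to C5 and back to C8. C4 keeps its methylene end outside the ring, C5 keeps its oxygen, and C8 keeps its methyl and isopropyl groups. The drawing is silent on the sequence of these changes and on their cost, and those are the things to ask about.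

The forecaster reasoned that C5 would be strongly electrophilic and, mistakenly, that O6 would be the most nucleophilic site of its molecule; in ketene that site is the methylene carbon. It reasoned that C8 would be the nucleophilic end of its ketene and that C4 would be electrophilic. The forecaster expected O6 to attack C5 first, and it expected the C8 end to collapse onto C4 subsequently. The forecaster pictured a path that would run in two stages. The forecaster judged that the groups on C8 would make the closing of C8-C4 harder. It reasoned as well that those groups would make their ketene more nucleophilic. The forecaster guessed a definite height for the barrier above the complex. The forecaster concluded that the transition state should be early, since the second bond would remain long there.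

Each answer needs a stated convention before it can be trusted. The level is B3LYP-D3(BJ)/def2-SVP in the gas phase and the energies are given in electronic energy, unless something else is named; a barrier is counted from the complex of the two partners. By bond order is meant the Wiberg bond order in the IAO basis, by charge the IAO charge.

How high is the saddle point, then? The calculation finds a barrier in electronic energy above the complex of the two partners at B3LYP-D3(BJ)/def2-SVP in the gas phase that comes to 22.4 kcal/mol. Beside it stands a barrier in electronic energy above the complex of the two partners at ωB97M-V/def2-TZVP//B3LYP-D3(BJ)/def2-SVP in the gas phase that comes to 21.8 kcal/mol. The blind forecast of 21.0 kcal/mol for the barrier in electronic energy above the complex of the two partners at B3LYP-D3(BJ)/def2-SVP in the gas phase was 1.4 kcal/mol too low, which counts as a hit.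

Where on the path does that saddle point lie? The transition state lies at 43% of the stretch of the path in which the bonds change. And which of the two new bonds has come further by then? C8-C4 is further along than C5-O6 at the transition state. As to its place, the blind forecast that the transition state would be early holds: judged by how far the bond changes have come, the transition state is early.

A position on a scale is still only a figure, and the atoms themselves deserve inspection. The two distances to watch are C8-C4 and C5-O6, each with its bond order. 50% into the stretch of the path in which the bonds change, the electronic energy at B3LYP-D3(BJ)/def2-SVP in the gas phase stands at 21.1 kcal/mol above the complex of the two partners; C8-C4 is 1.67 Å long (bond order 0.73), C5-O6 is 2.25 Å long (0.22).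

One place on the path cannot tell how the two bonds run against each other. A marker is needed for each bond across the whole stretch. Where does each bond reach its midpoint? C8-C4 is half changed at 36% of the stretch of the path in which the bonds change, and C5-O6 is half changed at 69% of that stretch. The sequence can now be settled: the blind forecast that C5-O6 would change before C8-C4 along the path does not hold: along the path C8-C4 changes before C5-O6. The forecast that the path would run in two stages does not hold: along the path the bonds change in one stage.

What do the same two bonds look like towards the close of the stretch? 98% into the stretch of the path in which the bonds change, the electronic energy at B3LYP-D3(BJ)/def2-SVP in the gas phase stands at 11.3 kcal/mol below the complex of the two partners; C8-C4 is 1.52 Å long (bond order 0.95), C5-O6 is 1.47 Å long (0.89). At 98% of that stretch the path is not yet at its end: the energy there lies 15.1 kcal/mol above the minimum at the product end of the path. The step has a -26.4 kcal/mol reaction energy in electronic energy between the minima at the two ends of the path at B3LYP-D3(BJ)/def2-SVP in the gas phase.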